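`CO[C:5]1=[N:6][C@@H:9](c2ccncc2)[CH2:4]1>>CO[C:5](/[N:6]=[CH:9]\c1ccncc1)=[CH2:4]`

`CO[C:5]1=[N:6][C@H:9](c2ccc(F)cc2)[CH2:4]1>>CO[C:5](/[N:6]=[CH:9]\c1ccc(F)cc1)=[CH2:4]`

One class holds both reactions shown: taken from left to right as drawn, either one is a four-electron ring opening of a 1-azetine.

The two reactions differ in the group on C9: a 4-pyridyl group in the 4-pyridyl member, a 4-fluorophenyl group in the 4-fluorophenyl member. On the left-hand side of each reaction stands a four-membered ring with one nitrogen in it and a methoxy group on it. The ring atoms run C4, C5, N6, C9: C4 is a methylene carbon, C5 carries the methoxy group and a double bond to N6, and C9 carries a hydrogen and the changed group. On the right-hand side stands an open chain running from C4 through C5 and N6 to C9, with a methylene end at C4. The C4-C9 bond breaks, and the ring is gone. C4-C5 rises to a double bond, N6-C9 rises to a double bond, and C5-N6 drops to a single bond. On the left-hand side the changed group sits on C9, an end of the bond that breaks; on the right-hand side it sits on C9 as well, now an end of the N6-C9 double bond. The atoms that tell the two groups apart, the ring nitrogen of the 4-pyridyl group and the fluorine of the 4-fluorophenyl group, stand at the para position of the aromatic ring, further off from the atoms whose bonds change.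

Reactants and products keep the structures optimised at B3LYP-D3(BJ)/def2-SVP, at whichever level their energy is computed; the four reaction energies are electronic energies, computed for the gas phase; two reaction energies within 1.0 kcal/mol of each other are too close to call; otherwise the more negative one is named as the lower; both reaction energies are defined alike: the difference between the reactant and the product, each at its lowest located minimum, with the left-hand side subtracted.

At B3LYP/def2-SVP the 4-pyridyl member shows a reaction energy of 4.9 kcal/mol, the 4-fluorophenyl member one of 3.4 kcal/mol: the 4-fluorophenyl member is lower in reaction energy by 1.5 kcal/mol.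

At B3LYP-D3(BJ)/def2-SVP, 3.6 kcal/mol is computed as the reaction energy of the 4-pyridyl member, 2.0 kcal/mol as that of the 4-fluorophenyl member; the difference comes to 1.6 kcal/mol, and the lower value belongs to the 4-fluorophenyl member.

The difference, the 4-fluorophenyl member's reaction energy less the 4-pyridyl member's, is what a formal exchange would cost or give: the 4-fluorophenyl member's reaction forwards together with the 4-pyridyl member's backwards.

The step from B3LYP/def2-SVP to B3LYP-D3(BJ)/def2-SVP changes the reaction energy of the 4-pyridyl member by -1.3 kcal/mol and that of the 4-fluorophenyl member by -1.4 kcal/mol; the difference was -1.5 kcal/mol and becomes -1.6 kcal/mol: a change of 0.1 kcal/mol.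

For this class the count runs over 399 pairs, which draw on 336 reactions: the median shift of a reaction energy is 1.0 kcal/mol in size, the median change of a difference 0.3 kcal/mol; eight in ten differences change by 0.7 kcal/mol or less; a lower member is named at B3LYP/def2-SVP in 312 pairs; at B3LYP-D3(BJ)/def2-SVP that member stays lower in 297, gives way in 1, and the call is too close in 14; that count includes this pair.

Given a further pair from this class, carry the difference at B3LYP/def2-SVP over unchanged; eight times out of ten the difference at B3LYP-D3(BJ)/def2-SVP lies within 0.7 kcal/mol of that; the ranking is kept in 297 of 312 ranked pairs; the 0.3 kcal/mol of a difference compares with 1.0 kcal/mol for a reaction energy on its own: at least double; whether either level is right in itself, these counts do not say.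

This pair's own difference changes by 0.1 kcal/mol between the two settings, within the rule's 0.7 kcal/mol; and the 4-fluorophenyl member keeps the lower reaction energy from B3LYP/def2-SVP to B3LYP-D3(BJ)/def2-SVP.

How often such an estimate holds was counted on some computed cases of the class; for further cases it may hold less often.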